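`FC(F)[C:5]1=[CH:6][C:4](=[O:10])[C:2](=[O:7])[O:8]1>>FC(F)[C:5]([CH:6]=[C:4]=[O:10])=[O:8].[C-:2]#[O+:7]`

`CC(C)C[C:5]1=[CH:6][C:4](=[O:10])[C:2](=[O:7])[O:8]1>>CC(C)C[C:5]([CH:6]=[C:4]=[O:10])=[O:8].[C-:2]#[O+:7]`

As drawn, from left to right, either reaction is a loss of carbon monoxide from a furan-2,3-dione to an alpha-oxoketene.

The single change between the two structures is the group on C5: the difluoromethyl member carries a difluoromethyl group there, and the isobutyl member an isobutyl group. Everything else in the two reactants is the same. Each reactant is a five-membered ring of four carbons and one oxygen. Around the ring, O8 links C2 and C5; C2 carries the carbonyl oxygen O7 and is joined to C4, which carries the carbonyl oxygen O10; C4 is joined to C6, a ring carbon with one hydrogen, and C6 is double-bonded to C5. In both reactions two bonds break, O8-C2 and C2-C4, the two bonds that hold C2 in the ring. No new bond forms between atoms that were apart. The ring opens, and C2 departs with O7 as carbon monoxide. In the same step O8-C5 rises to a double bond, C6-C5 drops to a single bond, C4-C6 rises to a double bond and C2-O7 rises to a triple bond. The changed group stands on C5, an atom that keeps all its neighbours, next to O8, which gives up its bond to C2. The products are carbon monoxide and an open-chain alpha-oxoketene, in which C5 is a ketone carbon bearing the varied group and C6, C4 and O10 make up the ketene end.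

A barrier means, for both members, the height above the reactant at its lowest located minimum; both media are asked on one set of geometries, optimised in the gas phase; a gap is called only where it is larger than 1.0 kcal/mol; electronic energy and the level B3LYP-D3(BJ)/def2-SVP hold for every barrier here. The difluoromethyl member's barrier stands at 23.9 kcal/mol and the isobutyl member's at 27.4 kcal/mol in the gas phase; the gap is 3.5 kcal/mol, and the lower barrier is the difluoromethyl member's. In a conductor-like polarizable continuum model of toluene the calculation gives 25.4 kcal/mol for the difluoromethyl member and 29.3 kcal/mol for the isobutyl member; between the two lies a gap of 3.9 kcal/mol, the difluoromethyl member being the lower. Going from the gas phase to the conductor-like model of toluene, the barrier of the difluoromethyl member moves by +1.5 kcal/mol, that of the isobutyl member by +1.9 kcal/mol; the isobutyl member's barrier less the difluoromethyl member's makes a gap of +3.5 kcal/mol before the change and of +3.9 kcal/mol after, a move of 0.4 kcal/mol. With 345 pairs of 238 reactions of this class counted, the same change of medium moves a barrier by 1.6 kcal/mol in the median and a pair's gap by 0.2 kcal/mol, sizes without sign; eight of ten gaps move by 0.5 kcal/mol or less; the order that is called in the gas phase, in 196 pairs, stands in the conductor-like model of toluene in 185, is turned round in none and is too close to call in 11; this pair is one of those counted. For a further pair of this class, the gap in the gas phase stands for the gap in the conductor-like model of toluene, give or take 0.5 kcal/mol in eight cases of ten; against a gap's 0.2 kcal/mol, a barrier's own median move is 1.6 kcal/mol: twice as much or more; none of these numbers says how accurate the continuum model is. Worked on this pair: a move of 0.4 kcal/mol, within the 0.5 kcal/mol that eight of ten keep; the pair's order holds: the difluoromethyl member has the lower barrier in the gas phase and in the conductor-like model of toluene.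

How often such an estimate holds was counted on some computed cases of the class; for further cases it may hold less often.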